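The bonds that have to be made and broken carry their atom labels in the reaction as drawn: `Fc1ccccc1[CH2:9][OH:4].C/[CH:5]=[N:6]/C>>Fc1ccccc1[CH:9]=[O:4].C[CH2:5][NH:6]C`. As drawn, from left to right, this step is an uncatalysed transfer of two hydrogens from an alcohol to an imine.

Read the labels with me. Two bonds form and two break: H9-C5 and H4-N6 form, H9-C9 and O4-H4 break. Two further bonds change their order in the same step: C9-O4 rises to a double bond, and C5-N6 drops to a single bond.

What are the two molecules you are looking at? On the left stands the alcohol `[OH:4][CH2:9]c1ccccc1F`. Its benzene ring has six carbons; one of them bears C9, and the neighbouring ring carbon bears the fluorine. What sits at C9? The ring, O4, H9 and a second hydrogen. O4 is bonded to C9 and H4 alone. Its partner is the imine `C/[CH:5]=[N:6]/C`. C5 bears a methyl group and one hydrogen and has its double bond to N6. N6 bears a methyl group and carries no hydrogen.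

Which hydrogen goes where? H9 leaves carbon C9 for carbon C5, and H4 leaves oxygen O4 for nitrogen N6. Neither the ring nor the fluorine takes part in any of these bond changes.

What is new on the right? In the aldehyde `[O:4]=[CH:9]c1ccccc1F`, C9 now bears a double bond to O4 and has lost H9. In the secondary amine `C[CH2:5][NH:6]C`, C5 now bears the former H9 and N6 bears the former H4.

Barriers from the separated molecules, in electronic energy, in the gas phase, on geometries optimised at B3LYP-D3(BJ)/def2-SVP. Between M06-2X/def2-TZVP and ωB97M-V/def2-TZVP this step's barrier moves by -0.2 kcal/mol: from 26.2 kcal/mol to 26.0 kcal/mol. Its class, 62 steps computed alike, has a median of -0.2 kcal/mol for that change, with eight of ten from -0.7 kcal/mol to +0.1 kcal/mol: this step lies inside that span. A small median move, -0.2 kcal/mol: what counts on a next step of this class computed alike is the allowance, 0.5 kcal/mol around the barrier at M06-2X/def2-TZVP with the median added: it held in eight of ten or more of these steps. For this step the sum is 26.0 kcal/mol and the barrier at ωB97M-V/def2-TZVP 26.0 kcal/mol: 0.0 kcal/mol apart, within the allowance; with nothing added the two barriers lie 0.2 kcal/mol apart; this step is itself among the 62 steps counted.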